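In `COc1ccccc1-[n:3]1[n:8][c:7](C)[o:9][c:6]1=O>>COc1ccccc1[N-:3][N+:8]#[C:7]C.O=[C:6]=[O:9]`, two bonds have to be broken, C7-O9 and N3-C6, and two multiple bonds have to be made, along C7-N8 and along C6-O9.

As drawn, from left to right, this step is a loss of carbon dioxide from a 1,3,4-oxadiazol-2(3H)-one to a nitrile imine.

What is the reactant? It is a five-membered ring with a carbonyl group in it. Its ring atoms run N3, N8, C7, O9, C6 and back to N3. C6 carries the carbonyl oxygen, and C7 carries a methyl group. C7 and N8 are joined by a double bond as drawn, and N8 bears no substituent. N3 carries the aryl group, a benzene ring with a methoxy group on the carbon next to the one bonded to N3.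

Where does the ring open? C7-O9 breaks on the one side of the O9 and C6 pair, and N3-C6 breaks on the other. These two breaks cut the ring into two pieces. One piece holds C6, O9 and the carbonyl oxygen. The other holds N3, N8, C7, the methyl group and the aryl group. The benzene ring and its methoxy group stand outside every bond that changes.

What is new in the two products? C7-N8 rises to a triple bond, and C7 bears the methyl group and N8 as its only partners. N8 now bears a formal positive charge, and N3, bonded to N8 and the aryl group, a formal negative charge: this is `CC#[N+][N-]c1ccccc1OC`. C6-O9 rises to a double bond, and C6 stands between two doubly bonded oxygens in `O=C=O`.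

Barriers from the reactant at its lowest located minimum, in electronic energy, in the gas phase, on geometries optimised at B3LYP-D3(BJ)/def2-SVP.

From B3LYP-D3(BJ)/def2-SVP to B3LYP-D3(BJ)/def2-TZVP this step's barrier goes from 52.2 kcal/mol to 49.9 kcal/mol: by -2.3 kcal/mol. In its class, 83 steps computed alike, the same change comes to -2.7 kcal/mol in the median and to between -3.3 kcal/mol and -2.5 kcal/mol in eight of ten: this step lies over the upper end of that span. For a next step of this class computed alike: add the class's median to the barrier at B3LYP-D3(BJ)/def2-SVP and allow for 0.6 kcal/mol: in eight of ten or more of these steps the sum lay that near the barrier at B3LYP-D3(BJ)/def2-TZVP. For this step the sum is 49.5 kcal/mol and the barrier at B3LYP-D3(BJ)/def2-TZVP 49.9 kcal/mol: 0.4 kcal/mol apart, within the allowance; that allowance is the span's longer side: a step can lie beyond the nearer end of the span and within the allowance; taken as it is, the barrier at B3LYP-D3(BJ)/def2-SVP misses that at B3LYP-D3(BJ)/def2-TZVP by 2.3 kcal/mol; this step is itself among the 83 steps counted.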